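A: Here are the two structures as drawn. The isopropyl member is `CC(C)[C:1](=[O:4])[SiH3:3]>>CC(C)[C:1][O:4][SiH3:3]`, and the oxazol-2-yl member is `c1coc([C:1](=[O:4])[SiH3:3])n1>>c1coc([C:1][O:4][SiH3:3])n1`. In both, C1 carries the carbonyl oxygen O4, the silyl group through Si3, and the group that varies.

B: What does C1 hold in each member?

A: In the isopropyl member, C1 is bonded to a carbon that carries two methyl groups and a hydrogen. In the oxazol-2-yl member, C1 is bonded to the ring carbon between the ring oxygen and the ring nitrogen.

B: And the reacting atoms?

A: Si3 starts on C1 and ends on O4. Si3-O4 forms, Si3-C1 breaks, and C1-O4 drops to a single bond. In the product as drawn, C1 holds the varied group and O4 and nothing else.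

B: Then the change sits directly on a reacting atom, the one that gives up silicon. What is open?

A: Two questions. How high is the barrier in each member? And how do the two bonds to Si3 stand at each transition state?

B: Start with the barrier.

A: A word on the energies before that: the level is ωB97M-V/def2-TZVP//B3LYP-D3(BJ)/def2-SVP in the gas phase and the energies are given in electronic energy, unless something else is named; a barrier is counted from the reactant at its lowest located minimum. On the barrier itself, going from the oxazol-2-yl member to the isopropyl member lowers the barrier in electronic energy above the reactant at its lowest located minimum at ωB97M-V/def2-TZVP//B3LYP-D3(BJ)/def2-SVP in the gas phase by 3.3 kcal/mol, from 33.5 kcal/mol to 30.2 kcal/mol.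

B: Now the transition states. The varied group stands on C1. What does the breaking bond, Si3-C1, look like in the two members?

A: Si3-C1 at the transition state of the oxazol-2-yl member, 2.01 Å, is shorter than that bond at the transition state of the isopropyl member, 2.10 Å.

B: How far has it changed in terms of bonding?

A: For that measure, bond orders are Wiberg bond orders in the IAO basis, at B3LYP-D3(BJ)/def2-SVP. On this bond, the share of its change in bond order that Si3-C1 has made at the transition state of the isopropyl member, 57%, is larger than that at the transition state of the oxazol-2-yl member, 43%.

B: Next, the bond at the other end of silicon. Where does Si3-O4 stand?

A: Si3-O4 at the transition state of the isopropyl member, 1.80 Å, is shorter than that bond at the transition state of the oxazol-2-yl member, 1.86 Å. In bond order, the share of its change in bond order that Si3-O4 has made at the transition state of the oxazol-2-yl member, 55%, is smaller than that at the transition state of the isopropyl member, 69%.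

B: Where does each saddle point sit along the step?

A: The transition state of the oxazol-2-yl member is central, and the transition state of the isopropyl member is late.

B: Where does the step end in each case?

A: The reaction energy in electronic energy between the separate, relaxed molecules of the two sides at ωB97M-V/def2-TZVP//B3LYP-D3(BJ)/def2-SVP in the gas phase for the oxazol-2-yl member, 28.7 kcal/mol, and that for the isopropyl member, 28.8 kcal/mol, are about the same.

B: What about the barriers with the functional used for the geometries?

A: For those, the barrier in electronic energy above the reactant at its lowest located minimum at B3LYP-D3(BJ)/def2-SVP in the gas phase for the oxazol-2-yl member, 39.4 kcal/mol, is higher than that for the isopropyl member, 37.4 kcal/mol.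

B: And the Si3-C1 distance at the transition state: does it go with the barrier in this pair?

A: In this pair the lower barrier in electronic energy above the reactant at its lowest located minimum at ωB97M-V/def2-TZVP//B3LYP-D3(BJ)/def2-SVP in the gas phase goes with the longer Si3-C1 distance at the transition state.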